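Student: Here is the step, `C/[N+:2]([CH2-:9])=[CH:3]/[C:6](C)=O.CC(=O)[C:1]#[CH:7]>>CC(=O)[C:1]1=[CH:7][C@@H:3]([C:6](C)=O)[N:2](C)[CH2:9]1`. How high is its barrier, and what does its transition state look like?

Tutor: The forecaster thought at once that an electron-rich ylide was facing an alkyne that carries an acetyl group. It reasoned that the filled orbital of the ylide should meet the empty orbital of the alkyne. The forecaster concluded that this pair should pass through an early transition state. Before we go on with that line of thought, keep the drawing beside you and let us name what is in it.

The step drawn here, read from left to right, is a 1,3-dipolar cycloaddition of an azomethine ylide to an alkyne.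

Partner A is `[CH2-:9]/[N+:2](C)=[CH:3]\[C:6](C)=O`, which bears N2, C3, C6 and C9, and partner B is `[CH:7]#[C:1]C(C)=O`, which bears C1 and C7.

Read the atoms one at a time. N2 stands between C3 and C9 and also carries a methyl group. C3 carries an acetyl group through C6, and C9 is a methylene end with the formal negative charge. In the other molecule C1 carries an acetyl group, and C7 is the terminal carbon of the triple bond. Two bonds form, C3-C7 and C9-C1. The product holds a five-membered ring.

Now back to the forecaster, who had two more questions to settle. It reasoned that C9 should be the stronger end of the ylide because it carries no stabilising carbonyl. It judged that C3 should have its charge spread into the acetyl group. The forecaster concluded that the pairing of C9 with C1 should be the stronger one. It expected C9-C1 to be the shorter forming bond at the transition state and C3-C7 the longer one. The forecaster assumed a small electronic hurdle for this pair. It argued that the free energy should also carry a penalty for two molecules combining into one.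

Let us take the calculation one question at a time: geometry, then bond orders, then orbitals and charges, then energies. The optimised saddle point has a single imaginary frequency of 285i cm-1, and the path runs in one stage.

What are the two forming distances? The structure has C3-C7 measuring 2.23 Å at the transition state. The forecast of 2.40 Å for C3-C7 proved 0.17 Å too long. For the other forming bond it has C9-C1 measuring 2.53 Å. The forecast of 2.25 Å for C9-C1 proved 0.28 Å too short. The closed ring of the product has C3-C7 measuring 1.51 Å at the product end of the path and C9-C1 measuring 1.51 Å.

How far have the bonds come? For this question, by bond order is meant the Wiberg bond order in the IAO basis, by charge the IAO charge, at B3LYP-D3(BJ)/def2-SVP. The structure carries a C3-C7 bond order of 0.31 at the transition state and a C9-C1 bond order of 0.18. Around them stand a C7-C1 bond order of 2.49, a C3-C6 bond order of 1.11 and a C9-N2 bond order of 1.46. C3-C7 stands at 29% of its change in bond order, and C9-C1 stands at 17% of its change in bond order. On average the two forming bonds stand at 23% of their change in bond order, with a synchronicity of 0.74 at the transition state. The blind forecast that the transition state would be early holds: the saddle point is early.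

The motion across the saddle point deserves a look too. C3-C7 makes up 64% of the stretching of the two forming bonds in the imaginary mode, and C9-C1 makes up 36% of the stretching of the two forming bonds in the imaginary mode.

Turn now to the orbitals. Partner A has the HOMO of partner A at -5.2 eV at B3LYP-D3(BJ)/def2-SVP and the LUMO of partner A at -1.3 eV at B3LYP-D3(BJ)/def2-SVP. Partner B has the HOMO of partner B at -7.4 eV at B3LYP-D3(BJ)/def2-SVP and the LUMO of partner B at -1.8 eV at B3LYP-D3(BJ)/def2-SVP. The gap from the HOMO of partner B to the LUMO of partner A at B3LYP-D3(BJ)/def2-SVP, 6.2 eV, is larger than the gap from the HOMO of partner A to the LUMO of partner B at B3LYP-D3(BJ)/def2-SVP, 3.4 eV.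

What happens to the charge? Partner A has given up 0.24 e of charge at the transition state, and partner B has taken up 0.24 e of charge at the transition state. Within partner B, the calculation has C7 with a charge of -0.16 e at the reactant end of the path and C7 with a charge of -0.21 e at the transition state. Its neighbour in the triple bond has C1 with a charge of -0.08 e at the reactant end of the path and C1 with a charge of -0.12 e at the transition state.

That leaves the energies, your first question, and here one convention applies: the level is ωB97M-V/def2-TZVP//B3LYP-D3(BJ)/def2-SVP in the gas phase, the energies are given in free energy (harmonic, 1 atm) and a barrier is counted from the separated molecules, unless something else is named. Partner A needs 8.6 kcal/mol of electronic energy to distort partner A into its transition-state shape at B3LYP-D3(BJ)/def2-SVP in the gas phase. Partner B needs 7.6 kcal/mol of electronic energy to distort partner B into its transition-state shape at B3LYP-D3(BJ)/def2-SVP in the gas phase. Against these stands an electronic interaction energy of -20.1 kcal/mol between the two distorted partners at the transition state at B3LYP-D3(BJ)/def2-SVP in the gas phase. The step as a whole carries a -59.1 kcal/mol reaction energy in free energy (harmonic, 1 atm) between the separate, relaxed molecules of the two sides at ωB97M-V/def2-TZVP//B3LYP-D3(BJ)/def2-SVP in the gas phase.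

Now the climb itself. The barrier in free energy (harmonic, 1 atm) above the separated molecules in the gas phase, always with the saddle point and the minima on both sides as optimised at B3LYP-D3(BJ)/def2-SVP, comes to 8.9 kcal/mol at B3LYP-D3(BJ)/def2-SVP, 11.3 kcal/mol at M06-2X/6-311+G(d,p), 12.9 kcal/mol at M06-2X/def2-TZVP, 12.6 kcal/mol at ωB97X-D/6-311+G(d,p) and 12.7 kcal/mol at ωB97M-V/def2-TZVP. The blind forecast of 18.0 kcal/mol for the barrier in free energy (harmonic, 1 atm) above the separated molecules at ωB97M-V/def2-TZVP//B3LYP-D3(BJ)/def2-SVP in the gas phase proved 5.3 kcal/mol too high.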